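Look at this step with me, and keep your eye on the labels: `O=C1[C@@](c2ccccc2)(C(c2cccc(F)c12)=O)CC[N:6]([CH2:9])C.N#C[CH:2]=[CH2:1]>>c12C([C@](CC[N:6](C)[CH2:9][CH2:1][CH:2]C#N)(c3ccccc3)C(=O)c2c(F)ccc1)=O`

The forecaster thought that the lone pair on N6 would raise the energy of the radical at C9 and make that centre strongly nucleophilic. It reasoned that acrylonitrile would offer a low-lying acceptor orbital and that attack should come at its terminal carbon C1. You can see the appeal: the forecaster expected a polar match between the two partners.

What should the transition state look like? The forecaster reasoned that a carbon-carbon sigma bond would replace a pi bond and that the step should be strongly exothermic. It argued that the cyano group would stabilise the new radical at C2. It also judged that the driving force would remain large despite the lost amino stabilisation. The forecaster concluded that the transition state should be early, with a long forming bond.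

And how high should the barrier be? Between separated partners, the forecaster expected a very small electronic barrier. It reasoned that dispersion and dipole contacts would bind acrylonitrile to the substrate, and that some of that binding would have to be given up. It also expected the loss of soft modes to add a small free-energy penalty. The forecaster therefore expected a free-energy barrier above that very small electronic one.

What happens here is an addition of a carbon radical to an alkene that carries an acceptor group.

Now you can turn to the calculation. Barriers count from the complex of the two partners, in gas-phase free energy (Grimme's treatment of low modes, 1 atm and 298 K). The origin of both energies and geometries is a neural network potential, OrbMol v2.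

Where does the forming bond stand? Compare the two pictures: the computation returns a C9-C1 separation of 1.55 Å at the path's product end and C9-C1 at 2.37 Å in the transition state. The guess of 2.37 Å for C9-C1 turned out right to the printed digit.

What about the carbon-carbon bond of the alkene? Across the three pictures you find C1-C2 at 1.33 Å at the reactant end, C1-C2 at 1.36 Å at the saddle point and C1-C2 at 1.49 Å at the end of the path.

And the bond between N6 and the radical carbon? The optimised structures have N6-C9 of length 1.37 Å at the reactant end, N6-C9 at 1.37 Å at the saddle point and N6-C9 at 1.45 Å at the path's end.

Now for the energies, beginning with the two sides of the step. Here you have a reaction energy of -17.7 kcal/mol between the two end minima.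

Finally, how high is the climb? The step comes out with a 5.6 kcal/mol barrier. The blind forecast of 7.0 kcal/mol for the barrier turned out 1.4 kcal/mol too high. A single arrangement and conformer of the partners was followed, and a lower one may exist. The potential imitates ωB97M-V in def2-TZVPD.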